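`CO[CH:4](OC)[c:1]1[n:3][o:6][c:2](=O)[o:9]1`

The carbon C4 carries one hydrogen and two methoxy groups, and it is joined to C1, a carbon of the ring in `CO[CH:4](OC)[c:1]1[n:3][o:6][c:2](=O)[o:9]1`. C1 has no hydrogen: its three neighbours are C4, the ring nitrogen N3 and the ring oxygen O9. N3 bears no substituent, and its two neighbours are C1 and the ring oxygen O6. O6 is bonded to the carbonyl carbon C2, and C2 is bonded to O9, so the ring has five atoms. C2 therefore sits between the two ring oxygens and also bears the carbonyl oxygen, which stands outside the ring. The two methoxy groups are the only substituents on C4 besides its hydrogen, and each stands one atom away from that carbon's bond to the ring.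

The whole step reads `CO[CH:4](OC)[c:1]1[n:3][o:6][c:2](=O)[o:9]1>>CO[CH:4](OC)[N:3]=[C:1]=[O:9].O=[C:2]=[O:6]`.

As drawn, from left to right, this step is a loss of carbon dioxide from a dioxazolone to an isocyanate (the Lossen type).

Setting the two sides against each other gives the account of the bonds. The right-hand side holds `CO[CH:4](OC)[N:3]=[C:1]=[O:9]` and `O=[C:2]=[O:6]`. In the organic product, C4 keeps its hydrogen and both methoxy groups, and its new neighbour is N3. N3 is joined to C1, and C1 to O9, which ends the chain. The second product holds C2, O6 and the carbonyl oxygen of the reactant.

One bond forms and three break. C4-N3 forms, and this is the new bond. C4-C1 breaks, so C4 changes its partner from C1 to N3. N3-O6 breaks and C2-O9 breaks, so the ring is opened at two places and the fragment of C2, O6 and the carbonyl oxygen leaves as carbon dioxide. Two further bonds change their order: C1-O9 rises to a double bond, and O6-C2 rises to a double bond. C1, N3 and O9 stay in the organic product, with C4 now on the nitrogen end of that chain.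

The question now is how far each of the four forming and breaking bonds has come at the saddle point of this step.

Counted from the minimum at the reactant end of the path, the energies are electronic, at B3LYP-D3(BJ)/def2-SVP in the gas phase; how far a bond has come is measured by the share made of its change in Wiberg bond order from end to end of the path. The step has a barrier of 32.8 kcal/mol and a reaction energy of -54.3 kcal/mol. At the saddle point C4-N3 measures 2.37 Å (bond order 0.07), C4-C1 measures 1.69 Å (bond order 0.67), N3-O6 measures 1.95 Å (bond order 0.36) and C2-O9 measures 1.97 Å (bond order 0.29). There the four forming and breaking bonds have come 42% of their way on the mean; in its class, 65 steps computed alike, the median is 45% and eight of ten lie between 44% and 46%: this step lies under the lower end of that span. These steps split at their median reaction energy, -46.0 kcal/mol: the more downhill half has its saddle points at a median of 45%, the other half at 46%: within a point of each other: in this class the two halves do not part; this step is of the more downhill half. Three classes, computed alike and ordered by their median reaction energies, each with that median and, behind it, the median of how far the bonds have come at its saddle points: this step's class, 65 steps: -46.0 kcal/mol, 45%; a retro-Diels-Alder loss of an alkene from a bicyclooctadiene to an arene, 43 steps: -10.3 kcal/mol, 50%; a Chugaev elimination, 42 steps: +2.6 kcal/mol, 45%. A next step of this step's class has one point to allow for around the class's median: eight of ten or more of its steps keep within that. On the same geometries the more reliable ωB97M-V/def2-TZVP gives this step a barrier of 40.3 kcal/mol.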